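`CO[C:4](=[O:8])[CH-:1][N+:9]#[C:6]C(F)F`

Start with the groups at the reacting atoms: the carbonyl carbon C4 carries a methoxy group, C1 next to it carries one hydrogen, and C6 carries a difluoromethyl group. The step as drawn: `CO[C:4](=[O:8])[CH-:1][N+:9]#[C:6]C(F)F>>CO[c:4]1[o:8][c:6](C(F)F)[n:9][cH:1]1`. As drawn, from left to right, this step is a ring closure of a C-acyl nitrile ylide to an oxazole.

The left side is an open chain with two formal charges. C1 holds the negative charge and stands between C4 and N9. N9 holds the positive charge and is joined to C6 by a triple bond. O8 is the carbonyl oxygen, double-bonded to C4. The right side is a neutral ring of five atoms: O8, C6, N9, C1 and C4. Both formal charges are gone there.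

The one new bond is C6-O8, and it closes the ring. No bond breaks as drawn. Three bonds change in kind between the two drawings. C1-C4, a single bond on the left, gains double-bond character in the ring. C6-N9 is triple on the left and a ring bond on the right. C4-O8 is double on the left and a ring bond on the right, and O8 is bonded to both C4 and C6 in the product.

The energies are electronic, in the gas phase; the geometries come from B3LYP-D3(BJ)/def2-SVP and stay the same at both levels; a reaction energy is the difference between the reactant and the product, each at its lowest located minimum. This step's reaction energy is -24.2 kcal/mol at B3LYP-D3(BJ)/def2-SVP and -21.8 kcal/mol at B3LYP-D3(BJ)/def2-TZVP: the reaction energy shifts by +2.4 kcal/mol. For this class (54 counted steps), the same change of level shifts the reaction energy by +2.3 kcal/mol in the median, by +1.6 kcal/mol to +3.0 kcal/mol in eight of ten; this step, one of those counted, lies inside that span. For a further step in this class, add 2.3 kcal/mol to the value at B3LYP-D3(BJ)/def2-SVP, and the result estimates that step's reaction energy at B3LYP-D3(BJ)/def2-TZVP, give or take 0.7 kcal/mol, that span's farthest reach from its median; such a margin covers the move from one level to the other and says nothing of the error left at the second. Applied to this step, the rule turns -24.2 kcal/mol into -21.9 kcal/mol (plus 2.3 kcal/mol), where B3LYP-D3(BJ)/def2-TZVP gives -21.8 kcal/mol; the two values lie 0.1 kcal/mol apart, inside the margin; the rule aside, 2.4 kcal/mol separates the value at B3LYP-D3(BJ)/def2-SVP from the value at B3LYP-D3(BJ)/def2-TZVP. With the geometries unchanged, a better level, ωB97M-V/def2-TZVP, gives this step a reaction energy of -31.0 kcal/mol.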